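At the reactant end of the path stand two neutral partners, a sulfoxide and a peracid, and the step as drawn runs `CC[S@@:1](=O)C1CC1.C[C:7](=[O:2])[O:6][OH:5]>>CC[S@@:1](=O)(C1CC1)=[O:5].C[C:7]([OH:2])=[O:6]`. As drawn, from left to right, this step is an oxidation of a sulfoxide to a sulfone by a peracid. The barrier is computed for the neutral sulfoxide and the neutral peracid in the gas phase, so it gives no rate, and this step alone does not show how a sulfoxide compares with its sulfide.

In the sulfoxide, S1 carries one oxygen, an ethyl group and a cyclopropyl group. The sulfone on the right of the arrow has a second oxygen on S1, and that oxygen is O5. In the peracid, C7 carries a methyl group, the doubly bound O2 and the singly bound O6; O6 is joined to O5, and O5 holds H5. On the right of the arrow, the former H5 is bound to O2 and C7 is doubly bound to O6. Two bonds form, S1-O5 and H5-O2, and two break, O5-H5 and O5-O6. As drawn, O6-C7 rises to a double bond and C7-O2 drops to a single bond. O5 is thus the atom at the centre of the change: it gains S1 and loses both of its neighbours in the peracid. The drawing leaves open how high the barrier is, where on the path the transition state lies and in what order these bonds change.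

Charges are IAO charges and bond orders are Wiberg bond orders in the IAO basis. What follows is electronic energy at B3LYP-D3(BJ)/def2-SVP in the gas phase wherever nothing else is named, with each barrier counted from the complex of the two partners. The atoms to watch along the path are S1, O5, O6, H5 and O2. 1% into the stretch of the path in which the bonds change, the electronic energy at B3LYP-D3(BJ)/def2-SVP in the gas phase stands at 7.2 kcal/mol above the complex of the two partners; S1-O5 is 2.46 Å long (bond order 0.09), H5-O2 is 1.78 Å long (0.09), O5-H5 is 0.99 Å long (0.75), O5-O6 is 1.48 Å long (0.88).

Where does the transition state lie? The transition state comes at 32% of the stretch of the path in which the bonds change. The climb to it comes to a barrier of 11.6 kcal/mol at B3LYP-D3(BJ)/def2-SVP in the gas phase, in electronic energy, above the complex of the two partners. Beside it stands a barrier of 20.9 kcal/mol at ωB97M-V/def2-TZVP//B3LYP-D3(BJ)/def2-SVP in the gas phase, in electronic energy, above the complex of the two partners. How far have the bonds come by then? Judged by how far the bond changes have come at the transition state, 21% on average (under 40% early, over 60% late), the transition state is early; the per cent of the stretch says where it lies on the way, which is another measure. At that saddle point, which of the bonds at O5 has come furthest? O5-O6 is further along than S1-O5 at the transition state, and O5-O6 is further along than O5-H5 at the transition state.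

Along the whole stretch, do the bonds change together or one after the other? Along the path O5-O6 changes before S1-O5, and along the path S1-O5 changes before H5-O2. As for H5, along the path H5-O2 and O5-H5 change together. Along the path the bonds change in one stage. At what point of the stretch does each bond reach the middle of its change? O5-O6 reaches half of its change at 38% of the stretch of the path in which the bonds change, and S1-O5 reaches half of its change at 59% of that stretch. For H5, H5-O2 reaches half of its change at 86% of that stretch, and O5-H5 reaches half of its change at 87% of that stretch.

The bonds to look at now are O5-O6 and O5-H5, the two that break, and H5-O2, the new bond to the hydrogen. 77% into the stretch of the path in which the bonds change, the electronic energy at B3LYP-D3(BJ)/def2-SVP in the gas phase stands at 3.1 kcal/mol below the complex of the two partners; S1-O5 is 1.78 Å long (bond order 0.73), H5-O2 is 1.52 Å long (0.27), O5-H5 is 1.10 Å long (0.58), O5-O6 is 2.19 Å long (0.12). From the point at 77% of that stretch the energy has 61.2 kcal/mol yet to fall to the minimum at the product end of the path. The calculation gives a reaction energy of -64.3 kcal/mol at B3LYP-D3(BJ)/def2-SVP in the gas phase, in electronic energy, between the minima at the two ends of the path. A basis as small as def2-SVP describes oxidised sulfur poorly. On the same geometries the more reliable ωB97M-V/def2-TZVP gives this step a reaction energy of -78.8 kcal/mol.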